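I begin with what the forecaster saw: `CN(C)C(=O)[C:8]([CH:9]=[CH2:7])=[CH2:1].FC(F)[CH:3]=[O:2]>>CN(C)C(=O)[C:8]1=[CH:9][CH2:7][C@H:3](C(F)F)[O:2][CH2:1]1`.

As drawn, from left to right, this step is a hetero-Diels-Alder reaction of a diene with a heterodienophile.

Partner A is `[CH2:7]=[CH:9][C:8](=[CH2:1])C(=O)N(C)C`, which bears C1, C7, C8 and C9, and partner B is `[O:2]=[CH:3]C(F)F`, which bears O2 and C3.

I read the drawing. C7 and C1 are the two ends of the diene. C3 and O2 are the two atoms of the carbonyl. C8 carries the dimethylamide group, and C3 carries the difluoromethyl group. So two bonds form, C7-C3 and C1-O2, and a six-membered ring closes. C9-C8 rises to a double bond. C7-C9, C8-C1 and C3-O2 each drop to a single bond. That much I commit to.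

Now the forecaster's reasoning. The forecaster reasoned that the difluoromethyl group would pull density from C3 and make it a strong electrophile. It thought that O2 would be the nucleophilic end. It assumed that the amide on C8 would make C1 an acceptor end. It judged C7 to be the more donor-like end. The forecaster concluded that C7 would attack C3 ahead of O2 reaching C1. It expected the C1-O2 distance to stay longer than the C7-C3 distance.

Then the height of the climb. The forecaster reasoned that both partners were electron-poor, so neither would be strongly activated toward the other. It judged the carbonyl a reluctant dienophile. It thought the polar matching would lower the barrier somewhat.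

Last, the look of the saddle point. The forecaster assumed that both bonds would be only partly formed. It pictured the diene as only moderately distorted. It expected a central transition state.

Now I turn to the calculation. The saddle point has a single imaginary frequency of 480i cm-1. I take the two forming bonds one at a time.

For the carbon-carbon bond, the optimised structure has C7-C3 measuring 2.06 Å at the transition state. The forecast of 2.10 Å for C7-C3 turned out 0.04 Å too long, which counts as a hit.

The carbon-oxygen bond comes next, with C1-O2 measuring 2.10 Å. The forecast of 2.40 Å for C1-O2 turned out 0.30 Å too long.

I want the finished ring for scale. It has C7-C3 measuring 1.55 Å at the product end of the path and C1-O2 measuring 1.43 Å.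

How high is the climb? I fix the setting: the setting, unless another is named: electronic energy, ωB97M-V/def2-TZVP//B3LYP-D3(BJ)/def2-SVP, the gas phase, with a barrier measured from the separated molecules. This step's numbers are for its exo transition state.

The computed climb is a barrier of 16.9 kcal/mol in electronic energy above the separated molecules at ωB97M-V/def2-TZVP//B3LYP-D3(BJ)/def2-SVP in the gas phase. The blind forecast of 22.0 kcal/mol for the barrier in electronic energy above the separated molecules at ωB97M-V/def2-TZVP//B3LYP-D3(BJ)/def2-SVP in the gas phase turned out 5.1 kcal/mol too high.

The whole step comes with a reaction energy that comes to -35.7 kcal/mol in electronic energy between the separate, relaxed molecules of the two sides at ωB97M-V/def2-TZVP//B3LYP-D3(BJ)/def2-SVP in the gas phase.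

Next I look at the orbitals of the two partners. The gap from the HOMO of partner A to the LUMO of partner B at B3LYP-D3(BJ)/def2-SVP, 4.8 eV, is smaller than the gap from the HOMO of partner B to the LUMO of partner A at B3LYP-D3(BJ)/def2-SVP, 6.6 eV.

Now I need the electrons, and I fix the terms: by bond order is meant the Wiberg bond order in the IAO basis, by charge the IAO charge, at B3LYP-D3(BJ)/def2-SVP.

Partner A has given up 0.25 e of charge at the transition state, and partner B has taken up 0.25 e of charge at the transition state.

How far have the bonds come? The saddle point shows a C7-C3 bond order of 0.46 at the transition state and a C1-O2 bond order of 0.31. Along the old diene I read a C7-C9 bond order of 1.44, a C9-C8 bond order of 1.35 and a C8-C1 bond order of 1.47. In the carbonyl I read a C3-O2 bond order of 1.46.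

Along the path the bonds change in one stage.

C7-C3 has made 45% of its change in bond order at the transition state, and C1-O2 has made 32% of its change in bond order.

On average the two forming bonds stand at 39% of their change in bond order.

The blind forecast that the transition state would be central does not hold: this is an early transition state.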